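`C[Se@@:2](=[O:9])[CH2:3]/[CH:8]=[CH:6]/C1CCC1`

Notes on this selenium compound, for later. Se2 is the centre to look at: it carries a methyl group, the oxygen O9 on a double bond, and the methylene carbon C3. Next to C3 stands C8, and C8 is double-bonded to C6. C6 bears one hydrogen and a cyclobutyl group, a ring of four carbons. The two atoms that have to meet are O9, on selenium, and C6, at the other end of the three-carbon chain from Se2.

The whole step as drawn: `C[Se@@:2](=[O:9])[CH2:3]/[CH:8]=[CH:6]/C1CCC1>>C[Se:2][O:9][C@@H:6](C1CCC1)[CH:8]=[CH2:3]`

The step drawn here, read from left to right, is a [2,3]-sigmatropic rearrangement of an allylic sulfoxide or selenoxide (the Mislow-Evans type).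

Now read the two sides against each other. C6-O9 forms, a new bond from the alkene carbon with the cyclobutyl group to the oxygen. C3-Se2 breaks, which leaves C3 as a methylene end on C8. The drawing also moves the double bond: C8-C3 rises to a double bond and C6-C8 drops to a single bond. Se2-O9 drops to a single bond as well, with O9 staying attached to Se2 and Se2 keeping its methyl group. On the right, C6 bears O9, C8, the cyclobutyl group and its hydrogen. Counting Se2, O9, C6, C8 and C3, the reacting atoms form a ring of five atoms at the transition state.

Two conventions for everything below. The level is B3LYP-D3(BJ)/def2-SVP in the gas phase and the energies are given in electronic energy, unless something else is named; a barrier is counted from the minimum at the reactant end of the path. By bond order is meant the Wiberg bond order in the IAO basis.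

The atoms to watch are C6 and O9, and C3 and Se2. Look at C6-O9 and C3-Se2: 24% into the stretch of the path in which the bonds change, the electronic energy at B3LYP-D3(BJ)/def2-SVP in the gas phase stands at 5.6 kcal/mol above the minimum at the reactant end of the path; C6-O9 is 2.38 Å long (bond order 0.15), C3-Se2 is 2.29 Å long (0.60).

Where does the transition state lie? The transition state comes at 45% of the stretch of the path in which the bonds change.

How high does it stand? The climb comes out as a barrier of 7.7 kcal/mol in electronic energy above the minimum at the reactant end of the path at B3LYP-D3(BJ)/def2-SVP in the gas phase. Beside it stands a barrier of 15.1 kcal/mol in electronic energy above the minimum at the reactant end of the path at ωB97M-V/def2-TZVP//B3LYP-D3(BJ)/def2-SVP in the gas phase.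

How far have the forming and breaking bonds come at the transition state? The two forming and breaking bonds have made 39% of their change in bond order at the transition state, on average: by that measure (under 40% early, over 60% late) it is early; where it lies on the way, in per cent of the stretch, is another measure. The path has a single stage.

Back to C6-O9 and C3-Se2 once more: 97% into the stretch of the path in which the bonds change, the electronic energy at B3LYP-D3(BJ)/def2-SVP in the gas phase stands at 8.6 kcal/mol below the minimum at the reactant end of the path; C6-O9 is 1.48 Å long (bond order 0.89), C3-Se2 is 2.97 Å long (0.05). At 97% of that stretch the path is not yet at its end: the energy there lies 9.2 kcal/mol above the minimum at the product end of the path. For the whole step the calculation gives a -17.8 kcal/mol reaction energy in electronic energy between the minima at the two ends of the path at B3LYP-D3(BJ)/def2-SVP in the gas phase.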